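`[Pd+:6]<-1<-2(<-[P:4](CC[P:3]2(C)C)(C)C)(<-[CH2:2]=[CH2:1]1)[c:5]1cc(c(c(c1)Cl)/C=C/[C@H]1OC(=O)C[C@H](O)C1)OCC=C`

Start with what touches the metal: Pd6 holds P3 and P4, the alkene carbons C1 and C2, and the aryl carbon C5. P3 and P4 share one chelate ring with Pd6. The rest of the aryl ring carries a chlorine, an allyl ether and a styryl arm, and that arm ends in a lactone ring with a hydroxyl group on it. Here is the step: `[Pd+:6]<-1<-2(<-[P:4](CC[P:3]2(C)C)(C)C)(<-[CH2:2]=[CH2:1]1)[c:5]1cc(c(c(c1)Cl)/C=C/[C@H]1OC(=O)C[C@H](O)C1)OCC=C>>[Pd+:6]<-1<-2<-3(<-[P:3](CC[P:4]1(C)C)(C)C)[CH2:1][CH2:2][c:5]13[cH]2c(c(c(Cl)c1)/C=C/[C@H]1OC(C[C@H](O)C1)=O)OCC=C`. A neural network potential named OrbMol v2 supplied the energies and geometries. Arrows mark atoms through which ligands lend electrons to the metal, and arrows from neighbouring carbons stand for one side-on hold. In the starting complex Pd6 holds bis(dimethylphosphino)ethane. The whole carries one positive charge overall, with no counterion. The step is the shift of an aryl carbon from cationic palladium to a bound alkene. In the drawing C5-C2 forms while Pd6-C2 breaks and Pd6-C5 loosens. Read the end structure as a chain: Pd6 is bonded to C1, C1 to C2, and C2 to the ring at C5. The chlorine, the ether and the styryl arm stay on the ring throughout. At the start the alkene already lies in the plane of the other ligands, and the cost of turning it from an upright form is not counted. On Pd6, C5 lies opposite P4 at the start and C1 opposite P3 at the end; rearranged forms were not examined.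

The forecaster had the structures, the type of step, the method and a remark on the start, but no number. The forecaster took the chelate as a rigid, strongly donating frame with a small bite, whose methyl groups added little steric push, and left the aryl group and the cationic centre to decide the electronics. The positive charge, it reasoned, made the metal a good acceptor and activated the alkene. Seeing only hydrogens on the ring positions beside C5, it judged the chlorine, the ether and the styryl arm too remote to block the approach to C2, and treated the lactone and allyl groups as spectators. Their electronic pull seemed modest, with the chlorine and oxygen slightly draining the moving carbon and the para arm able to delocalise charge. The forecaster reasoned that an aryl group could tilt its pi system and start bonding to C2 while still holding the metal, which pointed to a low barrier, though the climb still began from a relaxed minimum. For the saddle it pictured a tight cyclic arrangement, with the ipso carbon staying bridged and its bond to the metal stretching only a little. It judged that trading a weak alkene hold and a pi bond for a carbon-carbon sigma bond, with the vacant site partly refilled by the arene, was clearly downhill.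

How far has C5 travelled toward C2 at the top of the path? C5-C2 measures 2.05 Å at the transition state, against 2.69 Å in the first minimum and 1.52 Å in the second minimum. The guess of 2.02 Å for C5-C2 at the saddle point lay 0.03 Å too short. What happens to the metal's grip on the moving carbon? Pd6-C5 moves from 2.06 Å in the first minimum to 2.14 Å in the transition structure. The guess for Pd6-C5 in the transition state, 2.13 Å, lay 0.01 Å too short. And the alkene carbons? Pd6-C2 is 2.32 Å in the first minimum, 2.30 Å at the saddle point and 2.78 Å in the second minimum. In the first minimum C1-C2 is 1.36 Å, at the saddle point 1.42 Å, in the second minimum 1.53 Å. Pd6-C1 is 2.11 Å at the transition state and 2.07 Å in the second minimum. How do the phosphorus atoms respond? At the transition state Pd6-P4 measures 2.28 Å; it is 2.35 Å in the first minimum and 2.22 Å in the second minimum. Pd6-P3 moves from 2.26 Å through 2.31 Å at the saddle to 2.38 Å. At the end the ring that moved is held side-on by Pd6, through C5 and a neighbouring carbon, drawn as two arrows.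

OrbMol v2 imitates ωB97M-V/def2-TZVPD, and a small network taught at this level on similar steps corrected its electronic energies. Now the energies. Values are gas-phase electronic energy, measured from the starting minimum. The step crosses an 8.8 kcal/mol barrier. A single starting conformer lies behind the barrier. The guess for the barrier, 14.0 kcal/mol, was 5.2 kcal/mol too high. The end lies 23.5 kcal/mol below the start. The guess for the end minus the start, -14.0 kcal/mol, came out 9.5 kcal/mol too high. The profile also lists 32.3 kcal/mol for the reverse step.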